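What was the first thought on seeing these structures? The forecaster pictured a single rearrangement of a neutral molecule that has no helper of any kind. You can read the bookkeeping off the drawing yourself. The starting material is `C(N[CH:2]=[O:4])[C:7]#[CH:6]` and the product is `C1N[CH:2]=[CH:6][C:7]1=[O:4]`. A formyl group hangs on nitrogen, and a methylene group links that nitrogen to an alkyne. C2-C6 forms and makes a ring of five atoms. O4-C7 forms, and O4-C2 breaks. The four reacting atoms C2, O4, C7 and C6 form a ring of four atoms at the saddle point.

How high did the climb look from there? The forecaster reasoned that three bonds changing at once would demand a highly reorganised transition state. It reasoned that the oxygen would have to swing across to a carbon of a still linear alkyne, and that the alkyne would have to bend strongly to reach C2. In the forecaster's view the nitrogen would make C2 a poorer partner for the attack, and the alkyne would get no activation. The forecaster thought the tether and the pull toward a conjugated ring ketone would be the only help. A large barrier was therefore expected.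

And the geometry? The forecaster expected the new carbon-carbon contact to be advanced yet incomplete, since it thought that this bond would drive everything else. The oxygen was expected to sit still largely on C2, with that bond stretched toward a long single bond. The forecaster judged that the transition state would lie in the middle of the path.

Now to the calculation, geometry to begin with. The saddle point shows 1.74 Å for C2-C6 and 1.35 Å for O4-C7 and 1.72 Å for O4-C2 at the transition state. For reference, the formyl group starts with an O4-C2 distance of 1.21 Å at the reactant end of the path. You need one convention before the bond orders: charges are IAO charges and bond orders are Wiberg bond orders in the IAO basis, at B3LYP-D3(BJ)/def2-SVP. The calculation gives a C2-C6 bond order of 0.63 at the transition state and an O4-C2 bond order of 0.59. As for the average, the three forming and breaking bonds have made 56% of their change in bond order on average. What moves in the imaginary mode? The calculation gives a single imaginary frequency of 670i cm-1, and of the stretching of the three forming and breaking bonds in the imaginary mode, O4-C2 makes up 63%.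

Next the energies, and again a convention: unless something else is named, an energy here is an electronic energy at ωB97M-V/def2-TZVP on geometries from B3LYP-D3(BJ)/def2-SVP in the gas phase, and a barrier is counted from the minimum at the reactant end of the path. The calculation gives a barrier of 111.3 kcal/mol in electronic energy above the minimum at the reactant end of the path at ωB97M-V/def2-TZVP//B3LYP-D3(BJ)/def2-SVP in the gas phase. The change from end to end comes out as a reaction energy of -29.9 kcal/mol in electronic energy between the minima at the two ends of the path at ωB97M-V/def2-TZVP//B3LYP-D3(BJ)/def2-SVP in the gas phase.

Now go through the items one by one with me. On the height of the climb: the blind forecast of 49.0 kcal/mol for the barrier in electronic energy above the minimum at the reactant end of the path at ωB97M-V/def2-TZVP//B3LYP-D3(BJ)/def2-SVP in the gas phase came out 62.3 kcal/mol too low. On the carbon-carbon contact: the blind forecast of 2.02 Å for C2-C6 at the transition state came out 0.28 Å too long. On the bond from oxygen to the formyl carbon: the forecast of 1.48 Å for O4-C2 came out 0.24 Å too short. On the place of the saddle point along the path: the blind forecast that the transition state would be central holds: this is a central transition state.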